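`COC(=O)[C:4](S(C)(=O)=O)=[N+:2]=[N-:6].FC(F)[C:1]#[CH:3]>>COC(=O)[C@@:4]1(S(C)(=O)=O)[N:2]=[N:6][CH:3]=[C:1]1C(F)F`

`COC(=O)[C:4](S(C)(=O)=O)=[N+:2]=[N-:6].N#CC[C:1]#[CH:3]>>COC(=O)[C@@:4]1(S(C)(=O)=O)[N:2]=[N:6][CH:3]=[C:1]1CC#N`

The two reactions drawn here belong to one class: read from left to right, each is a 1,3-dipolar cycloaddition of a diazo compound to an alkyne.

One group tells the two drawings apart: the substituent on C1 of the alkyne. In the difluoromethyl member it is a carbon carrying two fluorines and a hydrogen; in the cyanomethyl member it is a methylene carrying a cyano group. Everything else is shared. The diazo compound is the same molecule in both reactions: its carbon C4 carries a methyl ester and a methylsulfonyl group and is joined to N2, which is joined to the end nitrogen N6. The alkyne has C1 triple-bonded to C3, and C3 carries a hydrogen. Two bonds form in each reaction: C4-C1 and N6-C3. No bond breaks outright. C4-N2 drops to a single bond, and C1-C3 drops from a triple bond to a double bond. The changed group sits directly on C1, an atom that gains a bond, and none of its own bonds changes. C3 lies at the other end of the alkyne. Each product is a five-membered ring holding two neighbouring nitrogens. In that ring, C4 keeps the ester and the methylsulfonyl group, and C1 carries the changed group and a double bond to C3.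

Each structure is the one optimised at B3LYP-D3(BJ)/def2-SVP, whatever the level of its energy; both members' barriers are counted from the separated molecules; no lower barrier is named where the two lie within 1.0 kcal/mol; all barriers here are electronic energies in the gas phase.

The barriers at B3LYP/def2-SVP are 19.3 kcal/mol for the difluoromethyl member and 21.0 kcal/mol for the cyanomethyl member, a gap of 1.7 kcal/mol with the difluoromethyl member as the lower.

The difluoromethyl member comes to a barrier of 9.7 kcal/mol at B3LYP-D3(BJ)/def2-SVP, the cyanomethyl member to one of 9.6 kcal/mol; with 0.1 kcal/mol between the two, the barriers are too close to call.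

Going from B3LYP/def2-SVP to B3LYP-D3(BJ)/def2-SVP, the barrier of the difluoromethyl member moves by -9.6 kcal/mol, that of the cyanomethyl member by -11.4 kcal/mol: the gap (the cyanomethyl member's barrier less the difluoromethyl member's) goes from +1.7 kcal/mol to -0.1 kcal/mol and so moves by 1.8 kcal/mol.

With 327 pairs of 313 reactions of this class counted, 6.9 kcal/mol is the median size of a barrier's move and 0.7 kcal/mol that of a gap's; eight of ten gaps move by 1.8 kcal/mol or less; among the 238 pairs with a called gap at B3LYP/def2-SVP the order is the same at B3LYP-D3(BJ)/def2-SVP for 184, the other way round for 11 and too close to call for 43; this pair is among those counted.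

Should a further pair of this class come up, take the gap at B3LYP/def2-SVP as the estimate of the gap at B3LYP-D3(BJ)/def2-SVP, usually to within 1.8 kcal/mol; a single barrier is another matter: its median move, 6.9 kcal/mol, is at least twice the gap's, 0.7 kcal/mol; these numbers leave aside how near either level comes to the truth.

This pair's gap moves by 1.8 kcal/mol, within the allowance of 1.8 kcal/mol; the pair's order, called at B3LYP/def2-SVP, comes too close to call at B3LYP-D3(BJ)/def2-SVP.

How often such an estimate holds was counted on some computed cases of the class; for further cases it may hold less often.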